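A: The forecaster could see the drawn structures, the bonds that change, the level and the medium, and it could see no number of the calculation.

B: Then start from the drawing.

A: The step as drawn runs `CC(C)(C)O[C:10]1=[C:6](F)[C:9](=[O:4])[C:7](=[O:1])[O:5]1>>CC(C)(C)O[C:10]([C:6](F)=[C:9]=[O:4])=[O:5].[C-:7]#[O+:1]`. The step drawn here, read from left to right, is a loss of carbon monoxide from a furan-2,3-dione to an alpha-oxoketene. The reactant `CC(C)(C)O[C:10]1=[C:6](F)[C:9](=[O:4])[C:7](=[O:1])[O:5]1` has a five-membered ring. Its ring atoms run O5, C7, C9, C6, C10. C10 bears the tert-butoxy group and C6 bears the fluorine. C7 carries O1 and is bonded to C9 and O5.

B: What has to go?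

A: O5-C7 and C7-C9 break. C7 leaves with O1 as `[C-]#[O+]`, and the other four ring atoms remain in `CC(C)(C)OC(=O)C(F)=C=O`.

B: What did the forecaster make of the height?

A: The forecaster reasoned that poor overlap in the dicarbonyl unit should keep the barrier under that of a simple acyclic carbon-carbon homolysis.

B: And the position of the saddle point?

A: The forecaster reasoned that the step should run uphill in enthalpy, so the transition state should sit midway along the path.

B: Which bond did it stretch the further?

A: The forecaster argued that C7-C9 should be weak from the outset because it joins two carbonyl carbons. It reasoned that the tert-butoxy group should donate into the C6-C10 double bond. It expected that donation to be best used if O5-C7 lagged behind C7-C9. So C7-C9 should stretch the further at the transition state, and O5-C7 should stay the shorter.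

B: Now the calculation. How high is the climb?

A: Unless the sentence names something else, read every energy as enthalpy at ωB97M-V/def2-TZVP on geometries from B3LYP-D3(BJ)/def2-SVP in the gas phase and every barrier as measured from the minimum at the reactant end of the path. For the whole step the calculation finds a reaction energy of 5.9 kcal/mol in enthalpy between the minima at the two ends of the path at ωB97M-V/def2-TZVP//B3LYP-D3(BJ)/def2-SVP in the gas phase. The climb comes out as an 18.6 kcal/mol barrier in enthalpy above the minimum at the reactant end of the path at ωB97M-V/def2-TZVP//B3LYP-D3(BJ)/def2-SVP in the gas phase. The blind forecast of 33.0 kcal/mol for the barrier in enthalpy above the minimum at the reactant end of the path at ωB97M-V/def2-TZVP//B3LYP-D3(BJ)/def2-SVP in the gas phase lies 14.4 kcal/mol over the calculated value.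

B: What of the carbon-oxygen bond?

A: The optimised path has O5-C7 at 1.41 Å at the reactant end of the path and O5-C7 at 2.20 Å at the transition state. The forecast of 1.85 Å for O5-C7 is 0.35 Å shorter than the calculated value.

B: And the carbon-carbon bond?

A: The same path has C7-C9 at 1.56 Å at the reactant end of the path and C7-C9 at 2.09 Å at the transition state. The forecast of 2.10 Å for C7-C9 is 0.01 Å longer than the calculated value and counts as a hit. The forecast that O5-C7 would lag and stay the shorter does not hold: it stretches further than C7-C9.

B: What do the remaining bonds look like at that point?

A: The charges are IAO charges and the bond orders are of Wiberg's kind, in the IAO basis, at B3LYP-D3(BJ)/def2-SVP. The ring bonds that stay show O5-C10 with a bond order of 1.56 at the transition state, C9-C6 with a bond order of 1.45 and C6-C10 with a bond order of 1.09. The two carbonyl bonds show C7-O1 with a bond order of 2.43 and C9-O4 with a bond order of 1.94.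

B: Where does the charge go?

A: The atom O5 carries a charge of -0.34 e on O5 at the reactant end of the path and a charge of -0.47 e on O5 at the transition state. The departing carbon has a charge of 0.47 e on C7 at the reactant end of the path and a charge of 0.28 e on C7 at the transition state. Its ring neighbour has a charge of 0.26 e on C9 at the reactant end of the path and a charge of 0.38 e on C9 at the transition state.

B: In what sequence do the two breaking bonds go?

A: The path runs in one stage. Along the path O5-C7 changes before C7-C9. The calculation has O5-C7 with a bond order of 0.17 at the transition state and C7-C9 with a bond order of 0.34.

B: How far is that along the way to the products?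

A: O5-C7 has covered 83% of the way to its product bond order, and C7-C9 has covered 61% of the way to its product bond order. The two breaking bonds have made 72% of their change in bond order on average. The blind forecast that the transition state would be central does not hold: the transition state is late.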